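Which bonds are made and broken in `CC[C:7]#[N+:9][N-:3]C.Cl[C:1]#[CH:5]>>CC[c:7]1[n:9][n:3](C)[c:1](Cl)[cH:5]1`, and what barrier does the calculation give for it?

The bonds to make are C7-C5 and N3-C1, and no atom is lost from either molecule. The step drawn here, read from left to right, is a 1,3-dipolar cycloaddition of a nitrile imine to an alkyne. In the nitrile imine, C7 carries the ethyl group and is triply bonded to N9, which bears the formal positive charge; N3 bears the formal negative charge and a methyl group. The alkyne is chloroacetylene, with chlorine on C1 and hydrogen on C5. Both triple bonds, C7-N9 and C5-C1, become bonds of a ring. New in the product is a five-membered ring of C7, N9, N3, C1 and C5, in which chlorine-bearing C1 is joined to methyl-bearing N3 and hydrogen-bearing C5 to ethyl-bearing C7.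

Gas phase, electronic energies, barriers from the separated molecules; the geometries come from B3LYP-D3(BJ)/def2-SVP. At M06-2X/def2-TZVP this step's barrier is 8.2 kcal/mol, at ωB97M-V/def2-TZVP 6.9 kcal/mol: a move by -1.3 kcal/mol. Among the 112 steps of its class computed alike the median move is -1.5 kcal/mol; between -2.1 kcal/mol and -1.1 kcal/mol lie eight of ten: this step lies inside that span. For a next step of this class computed alike, add the class's median to its barrier at M06-2X/def2-TZVP and allow 0.6 kcal/mol either way for the barrier at ωB97M-V/def2-TZVP: in the class itself that held for eight of ten or more of the steps. Taken as it is, this step's barrier at M06-2X/def2-TZVP misses the one at ωB97M-V/def2-TZVP by 1.3 kcal/mol; with the median added it reads 6.7 kcal/mol and misses by 0.2 kcal/mol: within the allowance. The 112 steps counted include this step.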